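The forecaster could see the drawn structures, the list of bonds that change and the level and medium asked for. It could see no number from the calculation: no energy, no distance, no bond order. Here is what the drawings show. The starting material is `c1cncc(/[CH:2]=[CH:3]\[O:8][CH2:9][CH:1]=[CH2:5])c1`, an allyl vinyl ether with a pyridyl ring on C2, and the product is the aldehyde `c1cncc([C@@H:2]([CH2:5][CH:1]=[CH2:9])[CH:3]=[O:8])c1`. Between the two drawings C2-C5 forms and O8-C9 breaks. C3-O8 rises to a double bond, and so does C9-C1. C2-C3 drops to a single bond, and C1-C5 does likewise. The six atoms O8, C3, C2, C5, C1 and C9 close up into one ring as the bonds shift, and the path asked about is the chair.

From these drawings the forecaster reasoned toward a barrier by starting from the parent allyl vinyl ether without any substituent. It thought that the pyridyl ring on C2 would stabilise the carbon that makes the new bond at the top of the climb. The forecaster concluded that the ring should take something off the parent's value, and its barrier was guessed on that footing. For the geometry, the forecaster pictured both partial bonds as stretched, and it expected the forming carbon-carbon contact to be the longer of the two. The breaking carbon-oxygen bond was thought to be a little further on its way. On the look of the transition state, the forecaster argued that the energy released should pull the saddle point toward the starting material, but it reasoned that rearrangements of this kind would change their two bonds at a similar pace. Its final guess was a central transition state.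

Now to the optimised structures, beginning with geometry. At the start of the path the ether bond is an ordinary single bond, with an O8-C9 distance of 1.43 Å at the reactant end of the path. At the saddle point the computed structure has an O8-C9 distance of 2.01 Å at the transition state. On this breaking bond, the forecast of 1.92 Å for O8-C9 is 0.09 Å shorter than the calculated value and counts as a hit. The other end of the ring is where the new carbon-carbon bond has to close, and there the calculation finds a C2-C5 distance of 2.47 Å. The forecast of 2.20 Å for C2-C5 is 0.27 Å shorter than the calculated value. For scale, the finished bond in the aldehyde shows a C2-C5 distance of 1.56 Å at the product end of the path.

How far has each bond come by then? A word on definitions: the bond orders are of Wiberg's kind, in the IAO basis and the charges are IAO charges, at B3LYP-D3(BJ)/def2-SVP. Among the reacting atoms one meets O8-C9 with a bond order of 0.37 at the transition state and C2-C5 with a bond order of 0.25. Counted as progress, O8-C9 has made 60% of its change in bond order, while C2-C5 has made 26% of its change in bond order. The breaking bond is thus further ahead than the forecaster's guess of a similar pace implied. Over the pair, the two forming and breaking bonds have made 43% of their change in bond order on average. As to where that places the saddle point along the path: the blind forecast that the transition state would be central holds: the transition state is central.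

That leaves the question of how high the climb is. The convention comes in here: energies are given in electronic energy at ωB97M-V/def2-TZVP//B3LYP-D3(BJ)/def2-SVP in the gas phase, unless something else is named, and a barrier is counted from the reactant at its lowest located minimum. The rearrangement as a whole comes with a reaction energy of -15.5 kcal/mol in electronic energy between the separate, relaxed molecules of the two sides at ωB97M-V/def2-TZVP//B3LYP-D3(BJ)/def2-SVP in the gas phase. The functional used for the geometries yields a barrier of 25.4 kcal/mol in electronic energy above the reactant at its lowest located minimum at B3LYP-D3(BJ)/def2-SVP in the gas phase. A surrounding medium was also tried at that same level: going from the gas phase to the SMD (solvation model based on density) continuum model of toluene at B3LYP-D3(BJ)/def2-SVP, in electronic energy, moves the barrier, counted from the reactant at its lowest located minimum, by 0.1 kcal/mol, which counts as about the same. At the reference level the chair saddle point stands for a barrier of 31.3 kcal/mol in electronic energy above the reactant at its lowest located minimum at ωB97M-V/def2-TZVP//B3LYP-D3(BJ)/def2-SVP in the gas phase. Against that number, the blind forecast of 25.0 kcal/mol for the barrier in electronic energy above the reactant at its lowest located minimum at ωB97M-V/def2-TZVP//B3LYP-D3(BJ)/def2-SVP in the gas phase lies 6.3 kcal/mol under the calculated value.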